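The bonds to be broken in the reaction `C[C@@:5]1(c2ccc([N+](=O)[O-])cc2)[CH2:8][C:2](=O)[O:1]1>>C[C:5](c1ccc([N+](=O)[O-])cc1)=[O:1].O=[C:2]=[CH2:8]` are C8-C5 and O1-C2. The step drawn here, read from left to right, is a [2+2] cycloreversion of a beta-lactone to a ketene and a carbonyl compound. The reactant, `C[C@@:5]1(c2ccc([N+](=O)[O-])cc2)[CH2:8][C:2](=O)[O:1]1`, is one molecule with a four-membered lactone ring. The ring runs from O1 to C2, on to C8 and C5, and back to O1. C2 is the lactone carbonyl carbon: it bears an exocyclic oxygen by a double bond, and its single bond to O1 is the acyl-oxygen bond of the ester linkage. C8 is a methylene group with two hydrogens, lying between C2 and C5. C5 is the quaternary ring carbon: it holds O1, C8, a methyl group and a phenyl ring, and that phenyl ring carries a nitro group para to C5. As drawn, C5 is a stereocentre with one defined configuration. O1 bears nothing beyond C2 and C5.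

C8-C5 breaks and O1-C2 breaks. These are opposite edges of the ring, and each of the two fragments keeps one of the remaining ring bonds. No new bond joins atoms that were apart in the reactant. C8-C2 rises to a double bond, which gives the ketene `[CH2:8]=[C:2]=O`, with C8 as its methylene end and C2 bearing both C8 and the exocyclic oxygen by double bonds. C5-O1 rises to a double bond, which gives the aryl methyl ketone `C[C:5](=[O:1])c1ccc([N+](=O)[O-])cc1`, with C5 as a carbonyl carbon bearing the methyl group and the substituted phenyl ring.

The geometries come from B3LYP-D3(BJ)/def2-SVP; the barriers, electronic energies in the gas phase, count from the reactant at its lowest located minimum. 49.0 kcal/mol at B3LYP/def2-SVP, 48.0 kcal/mol at B3LYP-D3(BJ)/def2-SVP: this step's barrier moves by -1.0 kcal/mol between the two. Among the 161 steps of its class computed alike the median move is -0.6 kcal/mol; between -1.1 kcal/mol and 0.0 kcal/mol lie eight of ten: this step lies inside that span. The barrier at B3LYP/def2-SVP with the class's median added came within 0.6 kcal/mol of the barrier at B3LYP-D3(BJ)/def2-SVP in eight of ten or more of these steps: allow for as much on a next step of the class. For this step the sum is 48.4 kcal/mol and the barrier at B3LYP-D3(BJ)/def2-SVP 48.0 kcal/mol: 0.4 kcal/mol apart, within the allowance.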